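What could the forecaster see, and what not? It had the drawn structures, the list of bonds that change, the level and the medium, and it had no number of the calculation.

The step as drawn is `C1CO[B:8]([CH2:2][CH:4]=[CH2:5])O1.N#C[C:9](C#N)=[O:1]>>N#C[C:9](C#N)([CH2:5][CH:4]=[CH2:2])[O:1][B:8]1OCCO1`. The step drawn here, read from left to right, is an allylboration of a ketone with two like groups, in which the allyl group passes to the carbonyl carbon over a ring of six as boron passes to oxygen, giving a boron alkoxide. Partner A is `[CH2:5]=[CH:4][CH2:2][B:8]1OCCO1`, which bears C2, C4, C5 and B8, and partner B is `N#C[C:9](=[O:1])C#N`, which bears O1 and C9.

What do the structures say by themselves? In partner A, B8 stands in a ring of five with two oxygens and two methylene carbons, and it carries the allyl group through C2, with the double bond between C4 and C5. In partner B, C9 carries two cyano groups and a double bond to O1. The bonds C5-C9 and B8-O1 form, and C2-B8 breaks. C4-C2 rises to a double bond, C5-C4 drops to a single bond, and O1-C9 drops to a single bond. The product is `[CH2:2]=[CH:4][CH2:5][C:9](C#N)(C#N)[O:1][B:8]1OCCO1`, in which C9 carries both cyano groups, O1 and the allyl group, now joined through C5.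

What does that lead to in the mind of somebody without a computer? The forecaster reasoned that the two cyano groups would make C9 extremely electron-poor. It mistook O1 for a willing donor toward boron, though the cyano groups make that oxygen a poor Lewis base, and it reasoned that the carbonyl group should be far more reactive than in an ordinary ketone. From this the forecaster expected a low barrier. The forecaster expected an early transition state as well. B8-O1 should already be partly formed at that point, since the contact between boron and oxygen was thought to lead the way. The new carbon-carbon bond would still be long. The C2-B8 bond should be stretched only modestly from its normal length, since the allyl shift was expected to trail the contact between oxygen and boron.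

Does the path pause anywhere on the way? The path runs in one stage.

How high is the climb to the saddle point? What follows is electronic energy at ωB97M-V/def2-TZVP on geometries from B3LYP-D3(BJ)/def2-SVP in the gas phase wherever nothing else is named, with each barrier counted from the complex of the two partners. Put in figures, on the geometries optimised at B3LYP-D3(BJ)/def2-SVP, the saddle point's and those of the minima on both sides, the barrier in electronic energy above the complex of the two partners in the gas phase comes to 10.0 kcal/mol at B3LYP-D3(BJ)/def2-SVP, 11.4 kcal/mol at M06-2X/6-31G(d), 12.9 kcal/mol at M06-2X/def2-TZVP, 7.2 kcal/mol at PBE0-D3(BJ)/def2-SVP and 14.2 kcal/mol at ωB97M-V/def2-TZVP. On the height of the climb, the blind forecast of 8.0 kcal/mol for the barrier in electronic energy above the complex of the two partners at ωB97M-V/def2-TZVP//B3LYP-D3(BJ)/def2-SVP in the gas phase came out 6.2 kcal/mol too low.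

Where does the path end in energy? Past the saddle point the calculation arrives at a reaction energy of -38.8 kcal/mol in electronic energy between the minima at the two ends of the path at ωB97M-V/def2-TZVP//B3LYP-D3(BJ)/def2-SVP in the gas phase.

What does it cost to bend the two partners into their shapes at the saddle point, and what comes back? The electronic distortion energy of partner B at B3LYP-D3(BJ)/def2-SVP in the gas phase, 5.5 kcal/mol, is smaller than that of partner A, 21.9 kcal/mol. Set against that stands an electronic interaction energy of -28.7 kcal/mol between the two distorted partners at the transition state at B3LYP-D3(BJ)/def2-SVP in the gas phase.

Which pair of orbitals across the two partners stands nearer in energy? The gap from the HOMO of partner A to the LUMO of partner B at B3LYP-D3(BJ)/def2-SVP, 2.4 eV, is smaller than the gap from the HOMO of partner B to the LUMO of partner A at B3LYP-D3(BJ)/def2-SVP, 10.3 eV.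

Where do the three bonds stand at the saddle point? The new carbon-carbon bond spans a C5-C9 distance of 2.47 Å at the transition state, against a C5-C9 distance of 1.56 Å at the product end of the path. Boron and oxygen stand at a B8-O1 distance of 1.69 Å at the transition state. The forecast of 1.80 Å for B8-O1 came out 0.11 Å too long, which counts as a hit. The bond that breaks has a C2-B8 distance of 1.58 Å at the reactant end of the path and then a C2-B8 distance of 1.68 Å at the transition state. The forecast of 1.66 Å for C2-B8 came out 0.02 Å too short, which counts as a hit.

Two measures of the saddle point remain. For these, by bond order is meant the Wiberg bond order in the IAO basis, by charge the IAO charge, at B3LYP-D3(BJ)/def2-SVP.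

How much charge has crossed from one partner to the other by the saddle point? Partner A has given up 0.09 e of charge at the transition state, and partner B has taken up 0.09 e of charge at the transition state.

How far has each bond come on the way to the product? The three bonds that form or break stand at a bond order of 0.20 for C5-C9 at the transition state, a bond order of 0.52 for B8-O1 and a bond order of 0.73 for C2-B8. Along the allyl group and the carbonyl group the calculation has a bond order of 1.17 for C4-C2, a bond order of 1.63 for C5-C4 and a bond order of 1.48 for O1-C9. C5-C9 has made 19% of its change in bond order, and B8-O1 has made 48% of its change in bond order. C2-B8 has made 23% of its change in bond order. The three forming and breaking bonds have made 30% of their change in bond order on average. At the transition state, B8-O1 is further along than C2-B8, and at the transition state, C2-B8 and C5-C9 are about equally far along. The blind forecast that the transition state would be early holds: the saddle point is early.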